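`Fc1ccc([C:2]#[N+:5][O-:6])cc1.CC/[CH:8]=[CH:3]/C=O`

Let us start with the ring in which everything happens. It has five members: C2, N5 and O6 come from `Fc1ccc([C:2]#[N+:5][O-:6])cc1`, and C8 and C3 come from `CC/[CH:8]=[CH:3]/C=O`. We draw them in a circle on the board, C2 next to C8, O6 next to C3, and the product `CC[C@@H:8]1[C:2](c2ccc(F)cc2)=[N:5][O:6][C@H:3]1C=O` is what we get when that circle is closed.

Now the bonds. C2-C8 forms, and O6-C3 forms; those are the two new links between the partners. Inside the nitrile oxide, C2-N5 is drawn triple at the start and double in the ring. Inside the enal, C8-C3 drops to a single bond. C2 carries the fluorophenyl group, C8 the ethyl group, C3 the aldehyde group, and all three groups are still attached to the same atoms in the product.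

What do we want to know? Where on the path does the transition state lie? How high is it? And do the two new bonds change together or one after the other?

We need conventions on the board for what comes next: bond orders are Wiberg bond orders in the IAO basis and charges are IAO charges. For the energies, the level is B3LYP-D3(BJ)/def2-SVP in the gas phase and the energies are given in electronic energy, unless something else is named; a barrier is counted from the complex of the two partners.

We walk from the reactant end and stop at the top of the profile, looking at the two gaps across the ring, the carbon-carbon one and the oxygen-carbon one. In the calculation, 33% into the stretch of the path in which the bonds change, the electronic energy at B3LYP-D3(BJ)/def2-SVP in the gas phase stands at 15.9 kcal/mol above the complex of the two partners; C2-C8 is 2.14 Å long (bond order 0.34), O6-C3 is 2.38 Å long (0.19). As for the location of the saddle point, the transition state lies at 33% of the stretch of the path in which the bonds change. The height of the climb comes out as a barrier in electronic energy above the complex of the two partners at B3LYP-D3(BJ)/def2-SVP in the gas phase that comes to 15.9 kcal/mol. On the same geometries, the second method yields a barrier in electronic energy above the complex of the two partners at ωB97M-V/def2-TZVP//B3LYP-D3(BJ)/def2-SVP in the gas phase that comes to 18.5 kcal/mol.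

From here we move on toward the product side and keep our eyes on the same two distances and their bond orders. What do the two contacts look like once the energy has passed back through the level of the starting complex? At our next stop, 76% into the stretch of the path in which the bonds change, the electronic energy at B3LYP-D3(BJ)/def2-SVP in the gas phase stands at 5.3 kcal/mol below the complex of the two partners; C2-C8 is 1.62 Å long (bond order 0.89), O6-C3 is 1.93 Å long (0.62).

That leaves our question on the sequence of the two new bonds, which is a question about the whole path and belongs to a measure taken over all of it. Computed that way, along the path C2-C8 changes before O6-C3.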